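I start with what is drawn. The diene `CO/[CH:8]=[CH:5]/[CH:4]=[CH2:3]` carries a methoxy group on C8, at one end of the chain C8, C5, C4, C3. The other end, C3, is a plain methylene end. The alkene `N#C/[CH:2]=[CH:7]\C#N` has a cyano group on C2 and a cyano group on C7, both on the same side of the double bond.

Now the product, `CO[C@@H:8]1[CH:5]=[CH:4][CH2:3][C@@H:2](C#N)[C@H:7]1C#N`. I trace it atom by atom. C3-C2 forms. C8-C7 forms. That closes a carbocycle. C3-C4 drops to a single bond, and C5-C8 drops to a single bond. C4-C5 rises to a double bond. C2-C7 drops to a single bond. In the product the methoxy carbon C8 stands next to C7 with its cyano group. At the saddle point the reacting atoms form a ring of six atoms, and the calculation has it as exo.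

I commit to that step. Next I need an energy, and I fix the convention once: barriers are counted from the separated molecules; unless something else is named they are given in electronic energy, in the gas phase, at B3LYP-D3(BJ)/def2-SVP.

How high is the saddle point at the level that found the geometries? The optimised structures yield a 9.1 kcal/mol barrier in electronic energy above the separated molecules at B3LYP-D3(BJ)/def2-SVP in the gas phase. And what does the step give back? I note a reaction energy of -39.8 kcal/mol in electronic energy between the separate, relaxed molecules of the two sides at B3LYP-D3(BJ)/def2-SVP in the gas phase.

The open question: what number stands there if the structures stay as they are and only the level changes? I take one level after another.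

The single points at the next level give an 11.4 kcal/mol barrier in electronic energy above the separated molecules at M06-2X/6-31G(d)//B3LYP-D3(BJ)/def2-SVP in the gas phase. As for the shift, set against B3LYP-D3(BJ)/def2-SVP, M06-2X/6-31G(d)//B3LYP-D3(BJ)/def2-SVP raises the barrier, counted from the separated molecules, by 2.4 kcal/mol, both in electronic energy in the gas phase. Beside it stands a reaction energy of -47.4 kcal/mol in electronic energy between the separate, relaxed molecules of the two sides at M06-2X/6-31G(d)//B3LYP-D3(BJ)/def2-SVP in the gas phase.

Then the third level. Here I find a 14.3 kcal/mol barrier in electronic energy above the separated molecules at ωB97X-D/6-311+G(d,p)//B3LYP-D3(BJ)/def2-SVP in the gas phase. The two sides are linked by a reaction energy of -44.9 kcal/mol in electronic energy between the separate, relaxed molecules of the two sides at ωB97X-D/6-311+G(d,p)//B3LYP-D3(BJ)/def2-SVP in the gas phase. As for this shift, set against B3LYP-D3(BJ)/def2-SVP, ωB97X-D/6-311+G(d,p)//B3LYP-D3(BJ)/def2-SVP raises the barrier, counted from the separated molecules, by 5.3 kcal/mol, both in electronic energy in the gas phase.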